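A: The forecaster could see the structures, the bonds that change, the level and the medium, and it could see no number of the calculation.

B: Then draw the step for me.

A: As drawn it runs `C[C@H:8]1[O:4][C:3](=O)[CH2:7][CH:1]=[C:6]1c1cccc(C#N)c1>>C/[CH:8]=[C:6](\c1cccc(C#N)c1)[CH:1]=[CH2:7].O=[C:3]=[O:4]`.

B: What kind of step is that?

A: As drawn, from left to right, this step is a retro-hetero-Diels-Alder loss of carbon dioxide from a 3,6-dihydro-2-pyranone to a diene. The ring has six atoms: O4, C3, C7, C1, C6 and C8. C3 carries the carbonyl oxygen, C8 carries a methyl group, and C6 carries the aryl ring with its cyano group.

B: Which bonds have to change?

A: C7-C3 breaks and C8-O4 breaks. C1-C6 drops to a single bond, while C7-C1 and C6-C8 rise to double bonds, and O4-C3 rises to a double bond. The four carbons C7, C1, C6 and C8 end up as the diene `C=C/C(=C/C)c1cccc(C#N)c1`, and C3 leaves with O4 as `O=C=O`.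

B: How did the forecaster get from there to a barrier?

A: The forecaster reasoned that two strong single bonds would have to stretch beyond bonding distance before the new conjugation was in place. The forecaster judged that this stretching would set the height of the barrier.

B: And the shape of the transition state?

A: The forecaster expected the carbon-carbon bond to be a little shorter than the carbon-oxygen bond. Both bonds should lie roughly midway between bonded and separated fragments, so the forecaster concluded that the transition state would be central.

B: Now the calculation. What kind of point does it locate?

A: The optimised saddle point has a single imaginary frequency of 485i cm-1. For the carbon-carbon bond the path runs from a C7-C3 distance of 1.52 Å at the reactant end of the path to a C7-C3 distance of 1.77 Å at the transition state. The forecast of 2.12 Å for C7-C3 came out 0.35 Å too long.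

B: The carbon-oxygen bond?

A: Here the path runs from a C8-O4 distance of 1.44 Å at the reactant end of the path to a C8-O4 distance of 2.20 Å at the transition state. The forecast of 2.22 Å for C8-O4 came out 0.02 Å too long, which counts as a hit.

B: How far have the two breaking bonds come in terms of bonding?

A: By bond order is meant the Wiberg bond order in the IAO basis, by charge the IAO charge, at B3LYP-D3(BJ)/def2-SVP. The calculation has C7-C3 with a bond order of 0.61 at the transition state, beside C8-O4 with a bond order of 0.26. C7-C3 has covered 36% of the way to its product bond order, and C8-O4 has covered 72% of the way to its product bond order. On average the two breaking bonds stand at 54% of their change in bond order. The blind forecast that the transition state would be central holds: the transition state is central.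

B: What do the other ring bonds look like at that point?

A: There the structure carries C7-C1 with a bond order of 1.30 at the transition state, C6-C8 with a bond order of 1.39 and O4-C3 with a bond order of 1.51. Beside them stands C1-C6 with a bond order of 1.40.

B: What about the charges on the two atoms of C8-O4?

A: O4 shows a charge of -0.33 e on O4 at the reactant end of the path and a charge of -0.45 e on O4 at the transition state. C8 shows a charge of 0.10 e on C8 at the reactant end of the path and a charge of 0.07 e on C8 at the transition state.

B: And the sequence along the path?

A: Along the path the bonds change in one stage, and along the path C8-O4 changes before C7-C3. Of the stretching of the two breaking bonds in the imaginary mode, C7-C3 makes up 66%.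

B: How high is the climb?

A: What follows is electronic energy at M06-2X/def2-TZVP on geometries from B3LYP-D3(BJ)/def2-SVP in the gas phase wherever nothing else is named, with each barrier counted from the minimum at the reactant end of the path. For the whole step the calculation has a reaction energy of 1.4 kcal/mol in electronic energy between the minima at the two ends of the path at M06-2X/def2-TZVP//B3LYP-D3(BJ)/def2-SVP in the gas phase.

B: And the barrier itself?

A: With the saddle point and the minima on both sides kept as optimised at B3LYP-D3(BJ)/def2-SVP, the barrier in electronic energy above the minimum at the reactant end of the path in the gas phase comes to 37.0 kcal/mol at B3LYP-D3(BJ)/def2-SVP, 45.9 kcal/mol at M06-2X/6-31G(d), 42.0 kcal/mol at PBE0-D3(BJ)/def2-SVP, 42.3 kcal/mol at ωB97M-V/def2-TZVP and 43.6 kcal/mol at M06-2X/def2-TZVP. The blind forecast of 37.0 kcal/mol for the barrier in electronic energy above the minimum at the reactant end of the path at M06-2X/def2-TZVP//B3LYP-D3(BJ)/def2-SVP in the gas phase came out 6.6 kcal/mol too low.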